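`[CH:3]#[N+:4][S-:9].C[C:7](c1cccs1)=[O:6]`

Notes to self on one swap: the hydrogen on C3 of `C#[N+][S-]` is replaced by a cyanomethyl group, giving `N#CCC#[N+][S-]`. The partner in both reactions is `CC(=O)c1cccs1`.

With labels, the hydrogen member is `[CH:3]#[N+:4][S-:9].C[C:7](c1cccs1)=[O:6]>>C[C@:7]1(c2cccs2)[S:9][N:4]=[CH:3][O:6]1` and the cyanomethyl member is `N#CC[C:3]#[N+:4][S-:9].C[C:7](c1cccs1)=[O:6]>>C[C@@:7]1(c2cccs2)[S:9][N:4]=[C:3](CC#N)[O:6]1`. Reading the drawings: O6 of the carbonyl attaches to C3, S9 attaches to C7, and a ring closes through C3, N4, S9, C7 and O6. C3-N4 is drawn triple on the left and double on the right. O6-C7 drops to a single bond. So the new group does not sit off at the periphery: it stands directly on C3, an atom that gains a bond when C3-O6 forms.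

Questions to keep open. What does the swap do to the barrier? At the transition state, does C3-O6 or anything else around C3 look different between the members? What about S9-C7, the bond at the far end of the new ring? And where does each step end?

Convention for everything below: unless something else is named, barriers are counted from the separated molecules and given in electronic energy, in the gas phase, at ωB97M-V/def2-TZVP//B3LYP-D3(BJ)/def2-SVP. In the calculation, going from the hydrogen member to the cyanomethyl member lowers the barrier in electronic energy above the separated molecules at ωB97M-V/def2-TZVP//B3LYP-D3(BJ)/def2-SVP in the gas phase by 5.6 kcal/mol, from 10.0 kcal/mol to 4.4 kcal/mol.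

Now the two transition states, taken side by side. For the numbers on atoms and bonds, charges are IAO charges and bond orders are Wiberg bond orders in the IAO basis, at B3LYP-D3(BJ)/def2-SVP. As for position along the path, the transition state is early in both members.

C3 carries the swapped group and takes up the new bond to O6, so its charge is the thing to look at next. On that atom, the charge on C3 at the transition state of the cyanomethyl member, 0.23 e, is more positive than that at the transition state of the hydrogen member, 0.07 e.

Then the two forming bonds, C3-O6 and S9-C7, and the remaining atoms of the ring. Here the calculation has the two members are about the same in the mean share of their change in bond order that the two forming bonds have made, the charge on S9, the charge on O6, the charge on C7 and the synchronicity, all at the transition state.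

Next, the end of the step, with the ring closed in both members. For the two products, the reaction energy in electronic energy between the separate, relaxed molecules of the two sides at ωB97M-V/def2-TZVP//B3LYP-D3(BJ)/def2-SVP in the gas phase for the hydrogen member, -35.0 kcal/mol, is higher than that for the cyanomethyl member, -40.2 kcal/mol.

One last look at the barriers, this time at the level used for the geometries: the barrier in electronic energy above the separated molecules at B3LYP-D3(BJ)/def2-SVP in the gas phase for the cyanomethyl member, -0.2 kcal/mol, is lower than that for the hydrogen member, 5.4 kcal/mol.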